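Look at the reactant `C[C:8](C)(N)[C:4]#[N:7]` and read off what surrounds the reacting atoms. C8 is a quaternary carbon: it bears two methyl groups, an amino group and the cyano group. C4 is the cyano carbon, triply bonded to N7, and N7 has no other neighbour. Now look at the product, `C[C:8](C)(N)[N+:7]#[C-:4]`. What has happened? The two-atom unit has turned end for end. C8-C4 breaks and C8-N7 forms, while the triple bond between the two migrating atoms is drawn on both sides. In the product N7 carries a formal positive charge and C4, now terminal, a formal negative one. The methyl groups and the amino group stay on C8 throughout.

That is the whole step: a nitrile becomes its isonitrile. The saddle point and the minima on both sides of it were optimised at B3LYP-D3(BJ)/def2-SVP, and every other level you will meet below is a single point on those geometries.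

Here are the questions to carry with you. How high is the climb to the saddle point? What number do the other levels put on that same climb? And what does the isonitrile cost relative to the nitrile?

One convention before any energy: unless something else is named, an energy here is an electronic energy at B3LYP-D3(BJ)/def2-SVP in the gas phase, and a barrier is counted from the minimum at the reactant end of the path.

Take the climb to begin with. Across the four levels, the barrier in electronic energy above the minimum at the reactant end of the path in the gas phase, always with the saddle point and the minima on both sides as optimised at B3LYP-D3(BJ)/def2-SVP, comes to 46.8 kcal/mol at B3LYP-D3(BJ)/def2-SVP, 47.9 kcal/mol at B3LYP/def2-SVP, 47.5 kcal/mol at M06-2X/def2-TZVP and 45.6 kcal/mol at ωB97M-V/def2-TZVP.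

Now the two ends of the path. At the geometry's own level you find a 15.1 kcal/mol reaction energy in electronic energy between the minima at the two ends of the path at B3LYP-D3(BJ)/def2-SVP in the gas phase. Taking away the dispersion term leaves a 15.3 kcal/mol reaction energy in electronic energy between the minima at the two ends of the path at B3LYP/def2-SVP//B3LYP-D3(BJ)/def2-SVP in the gas phase. Next in line is a 15.3 kcal/mol reaction energy in electronic energy between the minima at the two ends of the path at M06-2X/def2-TZVP//B3LYP-D3(BJ)/def2-SVP in the gas phase. The fourth entry is a 15.4 kcal/mol reaction energy in electronic energy between the minima at the two ends of the path at ωB97M-V/def2-TZVP//B3LYP-D3(BJ)/def2-SVP in the gas phase.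

What remains are the shifts of the barrier against the geometry's own level, in the same order. In electronic energy in the gas phase, the change from B3LYP-D3(BJ)/def2-SVP to B3LYP/def2-SVP//B3LYP-D3(BJ)/def2-SVP raises the barrier, counted from the minimum at the reactant end of the path, by 1.1 kcal/mol. In electronic energy in the gas phase, the change from B3LYP-D3(BJ)/def2-SVP to M06-2X/def2-TZVP//B3LYP-D3(BJ)/def2-SVP moves the barrier, counted from the minimum at the reactant end of the path, by 0.7 kcal/mol, which counts as about the same. In electronic energy in the gas phase, the change from B3LYP-D3(BJ)/def2-SVP to ωB97M-V/def2-TZVP//B3LYP-D3(BJ)/def2-SVP lowers the barrier, counted from the minimum at the reactant end of the path, by 1.2 kcal/mol.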